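`COC(OC)/[CH:7]=[CH:9]/[O:2][CH2:5][C:1]#[CH:6]`

A: The dimethyl acetal group sits on C7, and C7 is double-bonded to C9. C9 carries O2, O2 is joined to the methylene carbon C5, and C5 stands on the alkyne carbon C1, whose triple bond ends at the terminal carbon C6.

B: Draw it for me, with the labels.

A: `COC(OC)/[CH:7]=[CH:9]/[O:2][CH2:5][C:1]#[CH:6]>>COC(OC)[C@@H:7]([CH:6]=[C:1]=[CH2:5])[CH:9]=[O:2]`

B: Which bonds does the drawing change?

A: C7-C6 forms and O2-C5 breaks. On the two sides as drawn, C9-O2 and C1-C5 rise to double bonds, C7-C9 drops to a single bond, and C1-C6 drops from a triple to a double bond.

A: The step drawn here, read from left to right, is a propargyl Claisen-type [3,3]-sigmatropic rearrangement to an allene.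

B: What would one expect from the structures alone?

A: The forecaster reasoned that the electrons would move through one cyclic array of six atoms, with no intermediate on the way. It concluded that the path should run as one stage. The forecaster argued that the linear alkyne carbon would be a poor partner for the new bond, and that the acetal group on C7 should raise the barrier slightly.

B: And the place of the transition state?

A: The forecaster judged that the drive from forming the carbon-oxygen double bond would keep the transition state midway between the two ends.

B: Which bond should move first?

A: The forecaster reasoned that O2-C5 would loosen ahead of C7-C6. It argued that the oxygen and the vinyl ether would stabilise a partly dissociated fragment. It thought that the bond to the linear carbon would become favourable only once that carbon had begun to bend.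

B: Now to the calculation. What conventions apply?

A: Throughout, energies are given in electronic energy at B3LYP-D3(BJ)/def2-SVP in the gas phase, unless something else is named, and a barrier is counted from the minimum at the reactant end of the path. Also, bond orders are Wiberg bond orders in the IAO basis.

B: Where on the way does the transition state lie?

A: The transition state lies at 41% of the stretch of the path in which the bonds change. On C7-C6 and O2-C5, 41% into the stretch of the path in which the bonds change, the electronic energy at B3LYP-D3(BJ)/def2-SVP in the gas phase stands at 24.4 kcal/mol above the minimum at the reactant end of the path; C7-C6 is 2.19 Å long (bond order 0.33), O2-C5 is 1.80 Å long (0.52).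

B: How high is the climb?

A: The calculation gives a barrier of 29.6 kcal/mol in electronic energy above the minimum at the reactant end of the path at ωB97M-V/def2-TZVP//B3LYP-D3(BJ)/def2-SVP in the gas phase. Beside it stands a barrier of 24.4 kcal/mol in electronic energy above the minimum at the reactant end of the path at B3LYP-D3(BJ)/def2-SVP in the gas phase. The blind forecast of 30.0 kcal/mol for the barrier in electronic energy above the minimum at the reactant end of the path at B3LYP-D3(BJ)/def2-SVP in the gas phase was 5.6 kcal/mol too high.

B: How does the transition state stand by the measure of bond order?

A: The blind forecast that the transition state would be central does not hold: the two forming and breaking bonds have made 39% of their change in bond order at the transition state, on average: by that measure (under 40% early, over 60% late) it is early; where it lies on the way, in per cent of the stretch, is another measure.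

B: Do C7-C6 and O2-C5 change together or one after the other?

A: The blind forecast that O2-C5 would change before C7-C6 along the path has the numbers leaning in its favour: they put O2-C5 ahead at the transition state, though not by enough on every measure for a firm call.

B: How many stages does the path have?

A: The forecast that the path would run in one stage holds: the path has a single stage.

B: Where do C7-C6 and O2-C5 stand further along?

A: Turning to those two bonds again, 99% into the stretch of the path in which the bonds change, the electronic energy at B3LYP-D3(BJ)/def2-SVP in the gas phase stands at 8.6 kcal/mol below the minimum at the reactant end of the path; C7-C6 is 1.59 Å long (bond order 0.91), O2-C5 is 2.42 Å long (0.04). The point at 99% of that stretch is not the path's end: its energy stands 17.9 kcal/mol above the minimum at the product end of the path. A reaction energy of -26.5 kcal/mol in electronic energy between the minima at the two ends of the path at B3LYP-D3(BJ)/def2-SVP in the gas phase.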